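Student: How high is the barrier for closing `C/N=C/N=C(C)C` to `CN1C=NC1(C)C`, and what does the number look like when another level is put on the same structures?

Tutor: Start with what the drawing shows. In the labelled reactant `C/[N:7]=[CH:1]/[N:2]=[C:8](C)C` the chain runs N7, C1, N2, C8. N7 carries a methyl group and is doubly bonded to C1, which carries one hydrogen. C1 is singly bonded to N2, and N2 is doubly bonded to C8, which carries two methyl groups. The two ends of the chain, N7 and C8, are not bonded to each other.

Now the product, `C[N:7]1[C:8](C)(C)[N:2]=[CH:1]1`. The new bond C8-N7 forms, so a ring closes. C8-N2 drops to a single bond, C1-N2 rises to a double bond, and C1-N7 drops to a single bond. C8 ends with two methyl groups and two nitrogen neighbours, and N7 keeps its methyl group. At the saddle point the reacting atoms form a ring of four atoms.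

That leaves the questions. How high is the climb to that saddle point? Does the product lie above or below the open chain? And what do the other levels make of both numbers?

A word on convention before any energy: what follows is electronic energy at B3LYP-D3(BJ)/def2-SVP in the gas phase wherever nothing else is named, with each barrier counted from the minimum at the reactant end of the path. For the climb, the calculation finds a barrier in electronic energy above the minimum at the reactant end of the path at B3LYP-D3(BJ)/def2-SVP in the gas phase that comes to 34.7 kcal/mol. The ring closure itself has a reaction energy of 13.4 kcal/mol in electronic energy between the minima at the two ends of the path at B3LYP-D3(BJ)/def2-SVP in the gas phase.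

The other levels are single points on the structures found at the geometry's own level. Take M06-2X next: it yields a barrier in electronic energy above the minimum at the reactant end of the path at M06-2X/def2-TZVP//B3LYP-D3(BJ)/def2-SVP in the gas phase that comes to 36.7 kcal/mol. As for the shift, set against B3LYP-D3(BJ)/def2-SVP, M06-2X/def2-TZVP//B3LYP-D3(BJ)/def2-SVP raises the barrier, counted from the minimum at the reactant end of the path, by 2.0 kcal/mol, both in electronic energy in the gas phase. Between the two minima it puts a reaction energy of 11.3 kcal/mol in electronic energy between the minima at the two ends of the path at M06-2X/def2-TZVP//B3LYP-D3(BJ)/def2-SVP in the gas phase.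

Then comes the third level, with a barrier in electronic energy above the minimum at the reactant end of the path at ωB97M-V/def2-TZVP//B3LYP-D3(BJ)/def2-SVP in the gas phase that comes to 34.5 kcal/mol. Here set against B3LYP-D3(BJ)/def2-SVP, ωB97M-V/def2-TZVP//B3LYP-D3(BJ)/def2-SVP moves the barrier, counted from the minimum at the reactant end of the path, by 0.2 kcal/mol, which counts as about the same, both in electronic energy in the gas phase. For the ring closure this last single point has a reaction energy of 10.4 kcal/mol in electronic energy between the minima at the two ends of the path at ωB97M-V/def2-TZVP//B3LYP-D3(BJ)/def2-SVP in the gas phase.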